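`COC(=O)O[C:9]1=[CH:2][C@H:1](c2ccccc2)[N:6]=[N:4][CH2:5]1>>COC(=O)O[C:9](/[CH:2]=[CH:1]\c1ccccc1)=[CH2:5].[N:6]#[N:4]`

`Br[C:9]1=[CH:2][C@@H:1](c2ccccc2)[N:6]=[N:4][CH2:5]1>>Br[C:9](/[CH:2]=[CH:1]\c1ccccc1)=[CH2:5].[N:6]#[N:4]`

The two reactions shown share their class: either one, taken from left to right as drawn, is a retro-Diels-Alder loss of dinitrogen from a 3,6-dihydropyridazine to a diene.

The methoxycarbonyloxy member and the bromo member share one skeleton on the left-hand side: a single six-membered ring that holds two adjacent nitrogen atoms and bears a phenyl group. Read round the ring, the atoms are C9, C2, C1, N6, N4 and C5; C1 carries the phenyl group and one hydrogen, C2 one hydrogen and C5 two hydrogens. C9 and C2 are joined by a double bond, and so are N4 and N6. The right-hand side of each member holds two separate molecules: dinitrogen, made of N4 and N6, and an open-chain diene with the carbon sequence C5, C9, C2, C1, which ends in the phenyl group. Two bonds are gone on the right-hand side: C1-N6 breaks and C5-N4 breaks. Among the remaining atoms, C1-C2 rises to a double bond, C9-C5 rises to a double bond, C2-C9 drops to a single bond and N4-N6 rises to a triple bond. C5 is the methylene end of the diene. The one group changed stands on C9: a methoxycarbonyloxy group, linked through oxygen, in the methoxycarbonyloxy member, and a bromine atom in the bromo member. On the left-hand side this group sits on C9, an atom whose bonds to C2 and C5 both change, and next to C5, which holds the bond to N4 that breaks. On the right-hand side it stands on C9, the inner diene carbon between C5 and C2.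

Reaction energies are ranked with their signs, the more negative being the lower, and not ranked at 1.0 kcal/mol or less apart; what is compared throughout is the electronic reaction energy at B3LYP-D3(BJ)/def2-SVP; in the solvent model no structure is relaxed again: reactants and products stand as optimised in the gas phase; for both members the reaction energy is taken between the separate, relaxed molecules of the two sides, right-hand side less left-hand side.

In the gas phase the methoxycarbonyloxy member shows a reaction energy of -32.3 kcal/mol, the bromo member one of -31.2 kcal/mol, so that the methoxycarbonyloxy member lies 1.1 kcal/mol lower.

The reaction energies in a conductor-like polarizable continuum model of toluene are -31.3 kcal/mol (the methoxycarbonyloxy member) and -29.8 kcal/mol (the bromo member); the difference comes to 1.5 kcal/mol, and the lower value belongs to the methoxycarbonyloxy member.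

The bromo member's reaction energy less the methoxycarbonyloxy member's equals the energy of an exchange on paper, in which the bromo member's reaction runs forwards and the methoxycarbonyloxy member's backwards.

The methoxycarbonyloxy member's reaction energy shifts by +1.0 kcal/mol between the gas phase and the conductor-like model of toluene; the bromo member's shifts by +1.4 kcal/mol; the difference reads +1.1 kcal/mol in the gas phase and +1.5 kcal/mol in the conductor-like model of toluene and so changes by 0.4 kcal/mol.

For this class the count runs over 315 pairs, which draw on 253 reactions: a reaction energy shifts by 1.7 kcal/mol in the median, a difference by 0.2 kcal/mol (sizes only); eight in ten differences change by 0.4 kcal/mol at most; a lower member is named in the gas phase in 240 pairs; in the conductor-like model of toluene that member stays lower in 233, gives way in none, and the call is too close in 7; this pair is part of that count.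

If a further pair from the class is to be judged, take the difference as it stands in the gas phase and use that value in the conductor-like model of toluene: eight pairs out of ten stay within 0.4 kcal/mol; in 233 of the 240 ranked pairs the lower member stays the same; for a single reaction energy the median shift is 1.7 kcal/mol, two times the difference's 0.2 kcal/mol or more; the 0.4 kcal/mol reflects how the differences scatter, not how accurate the continuum model is.

This pair: a change of 0.4 kcal/mol in the difference, within the 0.4 kcal/mol that covers eight pairs in ten; and the methoxycarbonyloxy member keeps the lower reaction energy from the gas phase to the conductor-like model of toluene.

How often such an estimate holds was counted on some computed cases of the class; for further cases it may hold less often.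

On the same geometries the more reliable ωB97M-V/def2-TZVP gives gas-phase reaction energies of -36.2 kcal/mol for the methoxycarbonyloxy member and -36.3 kcal/mol for the bromo member. By those values the two reaction energies are too close to rank. In toluene, by the same solvent shifts as above, they become -35.2 kcal/mol for the methoxycarbonyloxy member and -34.9 kcal/mol for the bromo member, so there the two reaction energies are too close to rank.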